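`[CH:5]#[N+:4][S-:3].[CH:9]#[CH:1]`

Two bonds have to be made here, C5-C9 and S3-C1, and none has to be broken outright. C5-N4 and C9-C1, each drawn as a triple bond at the start, both survive into the product as ring bonds. The partners are `[CH:5]#[N+:4][S-:3]` and `[CH:9]#[CH:1]`. The sulfur-bearing partner is a chain of three heavy atoms: C5 carries one hydrogen and is triple-bonded to N4, N4 carries the formal plus charge, and S3 at the other end carries the formal minus charge. The other partner is plain acetylene, with C9 and C1 joined by a triple bond and one hydrogen on each. The product is `[cH:5]1[n:4][s:3][cH:1][cH:9]1`, a five-membered ring that runs C5, N4, S3, C1, C9 and back to C5. Reading the drawing as a bench chemist does, the chain puts its two ends on the two carbons of the acetylene: C5 takes C9 and S3 takes C1. N4 gets no new bond and stays in the middle of the chain, now as a ring atom. The formal charges of the chain are gone in the product.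

Bond orders are Wiberg bond orders in the IAO basis and charges are IAO charges. On that count, C5-N4 and C9-C1 each give up bond order on the way to the ring.

A few things are open for anyone holding this drawing. Where on the path does the transition state lie? How high is it? Do the two new bonds change together or one after the other? And is there any stop on the way to the ring?

What follows is electronic energy at B3LYP-D3(BJ)/def2-SVP in the gas phase wherever nothing else is named, with each barrier counted from the complex of the two partners. Take the position of the transition state to begin with: the transition state comes at 19% of the stretch of the path in which the bonds change, and judged by how far the bond changes have come, the transition state is early. The place to look now is the pair of gaps where the ring is to close, along with the energy that goes with them. At 19% of the stretch of the path in which the bonds change the electronic energy at B3LYP-D3(BJ)/def2-SVP in the gas phase is 9.9 kcal/mol above the complex of the two partners, with C5-C9 at 2.27 Å (bond order 0.24), S3-C1 at 2.87 Å (0.21).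

For the height of the transition state, the calculation gives a barrier of 9.9 kcal/mol in electronic energy above the complex of the two partners at B3LYP-D3(BJ)/def2-SVP in the gas phase. Beside it stands a barrier of 13.2 kcal/mol in electronic energy above the complex of the two partners at ωB97M-V/def2-TZVP//B3LYP-D3(BJ)/def2-SVP in the gas phase.

Now the two new bonds against each other. C5-C9 and S3-C1 are about equally far along at the transition state. The next thing to read is the midway mark of each new bond along the path. C5-C9 reaches half of its change at 39% of the stretch of the path in which the bonds change, and S3-C1 reaches half of its change at 46% of that stretch.

What about a stop on the way to the ring? The path has a single stage.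

Further along the path, the same two gaps are again the thing to look at, with the energy beside them. At 50% of the stretch of the path in which the bonds change the electronic energy at B3LYP-D3(BJ)/def2-SVP in the gas phase is 15.3 kcal/mol below the complex of the two partners, with C5-C9 at 1.71 Å (bond order 0.87), S3-C1 at 2.62 Å (0.68).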